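The frontier orbital energies of the two reactants open the analysis of the step `C[C:5]#[CH:7].Clc1cccc([S:9][OH:4])c1>>C/[CH:5]=[CH:7]/[S@:9](c1cccc(Cl)c1)=[O:4]`. Partner A is `[CH:7]#[C:5]C`, which bears C5 and C7, and partner B is `[OH:4][S:9]c1cccc(Cl)c1`, which bears H4, O4 and S9. The calculation places the HOMO of partner A at -7.3 eV at B3LYP-D3(BJ)/def2-SVP and the LUMO of partner A at 1.3 eV at B3LYP-D3(BJ)/def2-SVP. On the other side stand the HOMO of partner B at -6.1 eV at B3LYP-D3(BJ)/def2-SVP and the LUMO of partner B at -0.8 eV at B3LYP-D3(BJ)/def2-SVP. Which pairing of an occupied with an empty orbital lies closer? The gap from the HOMO of partner A to the LUMO of partner B at B3LYP-D3(BJ)/def2-SVP, 6.5 eV, is smaller than the gap from the HOMO of partner B to the LUMO of partner A at B3LYP-D3(BJ)/def2-SVP, 7.4 eV.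

As drawn, from left to right, this step is a syn addition of a sulfenic acid to an alkyne over five centres, giving the vinyl sulfoxide. In partner A, C5 carries the methyl group, C7 carries a terminal hydrogen, and the two carbons are joined by a triple bond. In partner B, S9 carries the chlorophenyl ring and O4, and H4 is bonded to O4. The product has the former H4 on C5 and S9 on C7, with C5 and C7 joined by a double bond and O4 remaining on sulfur as the sulfinyl oxygen. Two bonds form, C5-H4 and C7-S9, and one breaks, O4-H4. Three questions stand open. How far has each of these bonds come at the saddle point? In which direction has charge moved between the partners? What does the climb cost?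

By bond order is meant the Wiberg bond order in the IAO basis, by charge the IAO charge, at B3LYP-D3(BJ)/def2-SVP. The optimised saddle point has 1.41 Å for C5-H4 and 2.37 Å for C7-S9 and 1.20 Å for O4-H4 at the transition state. In terms of progress, on average the three forming and breaking bonds stand at 42% of their change in bond order, with a synchronicity of 0.98 at the transition state. The saddle point is central, and the path runs in one stage. For the migrating hydrogen, at the transition state, O4-H4 and C5-H4 are about equally far along, and along the path O4-H4 and C5-H4 change together. As for the charge, partner B has given up 0.12 e of charge at the transition state, and partner A has taken up 0.12 e of charge at the transition state.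

Now the energy. Unless something else is named, barriers are counted from the separated molecules and given in electronic energy, in the gas phase, at B3LYP-D3(BJ)/def2-TZVP//B3LYP-D3(BJ)/def2-SVP. The calculation gives a barrier that comes to 12.7 kcal/mol above the separated molecules, in electronic energy at B3LYP-D3(BJ)/def2-TZVP//B3LYP-D3(BJ)/def2-SVP in the gas phase. What does bending each partner into shape cost, and what does their contact return? The 18.1 kcal/mol of electronic energy to distort partner A, the 23.0 kcal/mol of electronic energy to distort partner B and the electronic interaction energy of -29.5 kcal/mol between them add up to the barrier of 11.6 kcal/mol in electronic energy above the separated molecules at B3LYP-D3(BJ)/def2-SVP in the gas phase. Where does the step end? Its end point carries a -29.2 kcal/mol reaction energy between the separate, relaxed molecules of the two sides, in electronic energy at B3LYP-D3(BJ)/def2-TZVP//B3LYP-D3(BJ)/def2-SVP in the gas phase.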